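Student: In `CC(C)[N+:2](O)([O-:8])[CH3:6]>>CC(C)[N:2](O)[O:8][CH3:6]`, what has to happen to the bonds, and how far is the barrier of a step like this corrected?

Tutor: C6-O8 has to be made and C6-N2 has to be broken. The class of this step gathers steps that start from one molecule, drawn from a public data set and recomputed at one level, in each of which, as here, a carbon-oxygen bond forms and a carbon-nitrogen bond breaks. For the class it counts which bonds change and which of them share an atom, nothing else in the molecule; no member has more than 10 non-hydrogen atoms.

Let us read the reactant. N2 is a nitrogen with four substituents and a formal positive charge. One is the isopropyl group, joined through its central carbon. One is a hydroxyl group. One is O8, an oxygen with a single bond to N2 and a formal negative charge. The fourth is the methyl group C6. The two formal charges sit on neighbouring atoms, and the molecule as a whole is neutral. C6 carries three hydrogens, and N2 is its one bonded heavy atom. O8 likewise has N2 as its one bonded partner. The methyl group thus changes its point of attachment within one molecule, from N2 to the neighbouring O8. At the saddle point the reacting atoms C6, N2 and O8 form a ring of three atoms. New in the product is the C6-O8 bond. O8 is now a neutral oxygen bonded to C6 and N2, and N2 is a neutral nitrogen with three substituents: the isopropyl group, the hydroxyl group and O8.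

Both barriers count from the minimum at the reactant end of the path, at B3LYP-D3(BJ)/def2-SVP in the gas phase, with geometries and harmonic frequencies of that level; in this class one molecule passes through the saddle point. A barrier with zero-point energy is the electronic barrier plus the change in the energy that vibrations retain at absolute zero. The electronic barrier of this step, 67.4 kcal/mol, becomes 65.0 kcal/mol with zero-point energy: the correction amounts to -2.4 kcal/mol. -2.1 kcal/mol is the median correction over 137 of the class's steps, and -2.7 kcal/mol to -0.9 kcal/mol holds four in five of them; the step told here lies inside that range. On a further step of the class take 2.1 kcal/mol off the electronic barrier and keep a margin of 1.2 kcal/mol: that held in at least four of five counted steps. Here: 67.4 kcal/mol less 2.1 kcal/mol leaves 65.3 kcal/mol, against 65.0 kcal/mol computed: 0.3 kcal/mol apart, inside the margin.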